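`C[NH:3][CH:9](C#N)C#N`

Two cyano groups sit on C9 in `C[NH:3][CH:9](C#N)C#N>>C[NH2+:3][C-:9](C#N)C#N`, alongside H9 and N3, and a methyl group sits on N3, which also carries a hydrogen of its own. This step is classed by the bonds that change in it: a hydrogen-nitrogen bond forms and a carbon-hydrogen bond breaks; the other members are steps that start from one molecule, taken from two public data sets and computed anew, that share this pattern. The sorting looks at the changing bonds and at which of them share an atom, at nothing beyond in the molecule; the members hold up to 9 non-hydrogen atoms. Note to self, start with the reactant: `C[NH:3][CH:9](C#N)C#N` is a small open chain of seven non-hydrogen atoms, four carbons and three nitrogens, and every atom in it is neutral as drawn. C9 is a saturated carbon with four neighbours: N3, H9 and the two cyano carbons. N3 is a secondary amine nitrogen, joined to the methyl carbon and to C9. These two reacting atoms are bonded directly to each other, and H9 passes between them. One molecule goes in and one comes out. Two bonds are involved: C9-H9 breaks and N3-H9 forms. What is new in the product, `C[NH2+:3][C-:9](C#N)C#N`, sits on those two atoms. N3 now bears two hydrogens and a formal plus charge, and C9 bears three neighbours and a formal minus charge. The two formal charges stand on adjacent atoms and cancel over the whole molecule. Electronic energies in the gas phase, barriers from the minimum at the reactant end of the path; both levels on geometries from B3LYP-D3(BJ)/def2-SVP. Between M06-2X/def2-TZVP and ωB97M-V/def2-TZVP this step's barrier moves by +0.5 kcal/mol: from 59.0 kcal/mol to 59.5 kcal/mol. The class's own record, 223 steps computed alike: a median move of -1.2 kcal/mol, eight of ten from -2.5 kcal/mol to 0.0 kcal/mol: this step lies over the upper end of that span. A median move of -1.2 kcal/mol is less than the scatter around it: the allowance counts for more than the median; for a next step computed alike expect the barrier at ωB97M-V/def2-TZVP within 1.3 kcal/mol of its barrier at M06-2X/def2-TZVP plus the class's median: eight of ten or more of the counted steps lay inside. Taken as it is, this step's barrier at M06-2X/def2-TZVP misses the one at ωB97M-V/def2-TZVP by 0.5 kcal/mol; with the median added the sum reads 57.8 kcal/mol and misses by 1.7 kcal/mol: outside the allowance; on this step the median added makes the miss larger, not smaller. This step belongs to the 223 steps counted.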